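`C=[N:3][C@H:7](N)[C:1](C)(O)[OH:6]`

Notes for later. The ring of atoms in which the bonds change holds four atoms at the saddle point, C1, N3, C7 and O6, in this reaction: `C=[N:3][C@H:7](N)[C:1](C)(O)[OH:6]>>C=[N:3][C@@:1](C)(O)[C@H:7](N)[OH:6]`. A carbon-nitrogen bond forms, a carbon-oxygen bond forms, a carbon-nitrogen bond breaks and a carbon-oxygen bond breaks: this step and the other members of its class, steps that start from one molecule, taken from two public data sets and computed anew, share this pattern of bonds. The sorting looks at the changing bonds and at which of them share an atom, at nothing beyond in the molecule; the members hold up to 9 non-hydrogen atoms.

Two neighbouring carbons, C1 and C7, carry all the reacting groups of the open-chain reactant. C7 is a stereocentre and bears one hydrogen, an amino group, C1 and the imine nitrogen N3, whose other bond is the double bond to a methylene end. N3 bears no hydrogen. C1 bears a methyl group and two hydroxyl groups, one of them with O6 as its oxygen; with those two groups alike, C1 is no stereocentre in the reactant. The molecule has no formal charge. Two bonds form and two break: C1-N3 forms and C7-O6 forms, and C1-O6 breaks and C7-N3 breaks. In the product, C1 bears N3, the methyl group and the remaining hydroxyl group, and it is now a stereocentre, drawn with a defined configuration. C7 now bears O6 as a hydroxyl group beside its amino group and its hydrogen.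

In this class one molecule passes through the saddle point; its barriers here are measured from the minimum at the reactant end of the path, at B3LYP-D3(BJ)/def2-SVP, on that level's own geometries and harmonic frequencies, the gas ideal at 1 atm, 298.15 K. A Gibbs free energy of activation adds to the electronic barrier the changes in zero-point energy, thermal enthalpy and, times minus the temperature, entropy. -4.7 kcal/mol: that is the correction of this step, whose barrier is 80.0 kcal/mol in electronic energy and 75.3 kcal/mol in free energy. One molecule keeps its translation and nearly all its rotation: the entropy term alone comes to -1.1 kcal/mol. The class is counted over 104 steps: their median correction is -4.1 kcal/mol, and four in five of them fall between -5.5 kcal/mol and -2.4 kcal/mol; the step told here lies inside that range. The rule to carry over: electronic barrier less 4.1 kcal/mol gives the barrier in free energy, within 1.7 kcal/mol for at least four in five counted steps. Checked on this step itself: 75.9 kcal/mol from the rule, 75.3 kcal/mol from the calculation, a distance of 0.6 kcal/mol, inside the margin.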